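The trifluoroacetyl member: `O=C(C(F)(F)F)[C@@H:1]1[CH2:8][C@@H:3]2[CH:5]=[CH:10][C@H:7]1[CH:4]=[CH:11]2>>O=C(C(F)(F)F)[CH:1]=[CH2:8].[cH:3]1[cH:5][cH:10][cH:7][cH:4][cH:11]1`. The acetyl(methyl)amino member: `CC(=O)N(C)[C@@H:1]1[CH2:8][C@H:3]2[CH:5]=[CH:10][C@@H:7]1[CH:4]=[CH:11]2>>CC(=O)N(C)[CH:1]=[CH2:8].[cH:3]1[cH:5][cH:10][cH:7][cH:4][cH:11]1`.

Read from left to right, both reactions drawn here are of one class: each is a retro-Diels-Alder loss of an alkene from a bicyclooctadiene to an arene.

Both members share one reacting skeleton: the bridgehead carbons C3 and C7 are joined by three two-carbon bridges. One bridge is saturated and runs from C3 through the methylene carbon C8 and the substituted carbon C1 to C7. The other two bridges run from C3 through C5 and C10 to C7, and from C3 through C11 and C4 to C7, and they hold the drawn double bonds C5-C10 and C4-C11. In both reactions C3-C8 and C7-C1 break, and no bond forms between atoms that were unbonded in the reactant. C1-C8 rises to a double bond. The six carbons C3, C5, C10, C7, C4 and C11 stay joined in one ring and end as benzene, in which C3-C5, C3-C11, C10-C7 and C7-C4 gain double-bond character. The one group that is changed stands directly on C1, an atom of the breaking bond C7-C1: a trifluoroacetyl group, attached through its carbonyl carbon, in the trifluoroacetyl member, and an acetyl(methyl)amino group, attached through nitrogen, in the acetyl(methyl)amino member. C8 bears hydrogens alone. Each reaction gives benzene and an alkene that keeps the member's group on C1.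

A barrier means, for both members, the height above the reactant at its lowest located minimum; no structure is optimised anew in the solvent model: the geometries are the gas-phase ones; two barriers that lie 1.0 kcal/mol or less apart count as too close to call; every barrier below is an electronic energy at B3LYP-D3(BJ)/def2-SVP.

In the gas phase one finds a barrier of 18.2 kcal/mol for the trifluoroacetyl member and of 25.6 kcal/mol for the acetyl(methyl)amino member: the two lie 7.4 kcal/mol apart, and the trifluoroacetyl member has the lower barrier.

In a conductor-like polarizable continuum model of acetonitrile the barrier is 16.2 kcal/mol for the trifluoroacetyl member and 25.4 kcal/mol for the acetyl(methyl)amino member: the two lie 9.2 kcal/mol apart, and the trifluoroacetyl member has the lower barrier.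

The barriers move by -2.0 kcal/mol for the trifluoroacetyl member and by -0.2 kcal/mol for the acetyl(methyl)amino member between the gas phase and the conductor-like model of acetonitrile; the gap between the two, counted as the acetyl(methyl)amino member's barrier less the trifluoroacetyl member's, changes from +7.4 kcal/mol to +9.2 kcal/mol, by 1.8 kcal/mol.

Among 130 counted pairs that 110 reactions of the class form, barriers move by 0.6 kcal/mol in the median, gaps by 0.3 kcal/mol, each taken without its sign; in eight of ten pairs the gap moves by 0.8 kcal/mol at most; the order that is called in the gas phase, in 61 pairs, stands in the conductor-like model of acetonitrile in 59, is turned round in none and is too close to call in 2; this pair is among those counted.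

Should a further pair of this class come up, the gap in the conductor-like model of acetonitrile is estimated as the gap in the gas phase, plus or minus 0.8 kcal/mol in eight cases of ten; the barriers themselves move at least twice as far: 0.6 kcal/mol in the median against 0.3 kcal/mol; these numbers leave aside how near the continuum model comes to the truth.

This pair's own move of the gap, 1.8 kcal/mol, lies beyond the 0.8 kcal/mol that covers eight cases of ten; the trifluoroacetyl member has the lower barrier in the gas phase and in the conductor-like model of acetonitrile alike: the order holds.

How often such an estimate holds was counted on some computed cases of the class; for further cases it may hold less often.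

Outside that comparison, on the same geometries, the more reliable ωB97M-V/def2-TZVP gives gas-phase barriers of 26.8 kcal/mol for the trifluoroacetyl member and 32.9 kcal/mol for the acetyl(methyl)amino member.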